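Which bonds must be made and broken in `O=C(C(F)(F)F)[C:9]1=[CH:7][CH2:1][CH2:10][CH:3]=[CH:12]1.[CH2:6]=[CH2:13]>>O=C(C(F)(F)F)[c:9]1[cH:7][cH:1][cH:10][cH:3][cH:12]1.[CH3:6][CH3:13]`, and what is each molecule on the two sides?

As drawn, from left to right, this step is a transfer of two hydrogens from a dihydroarene to an alkene, drawn as one step.

Two bonds form, H1-C6 and H10-C13, and two break, H1-C1 and C10-H10. The left side holds two molecules. One is a six-membered carbon ring with two double bonds, C9-C7 and C3-C12, and a trifluoroacetyl group on C9: a ketone carbonyl joining the ring to a trifluoromethyl group. The other is ethene, with C6 and C13 as its carbons. The right side also holds two molecules: a trifluoromethyl ketone on a benzene ring, and ethane. H1 and H10 leave C1 and C10, the two adjacent methylene carbons of the ring, and each of these carbons keeps one further hydrogen. H1 arrives on C6 and the former H10 on C13, and each ethene carbon becomes a methyl carbon. C6-C13 drops to a single bond. C1-C10, C1-C7, C10-C3 and C9-C12 gain double-bond character. C9-C7 and C3-C12, drawn double on the left, become bonds of the benzene ring. C6 and C13 carry hydrogen alone. The trifluoroacetyl group stands two ring bonds from C1 and three from C10.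

The two reaction energies told here are taken between the separate, relaxed molecules of the two sides, as the product side's energy less the reactant side's; geometries, harmonic frequencies and energies are all computed at B3LYP-D3(BJ)/def2-SVP in the gas phase; throughout this class two molecules become two others. The correction of this step is +1.3 kcal/mol: its reaction energy is -42.4 kcal/mol in electronic energy and -41.1 kcal/mol with zero-point energy. Zero-point energy is what vibrations hold even at absolute zero: the correction is the product side's zero-point energy less the reactant side's. Across all classes, over 2,071 computed steps in which two molecules become two others (none larger than 23 non-hydrogen atoms), the corrections have their median at +1.2 kcal/mol; -0.2 kcal/mol to +1.8 kcal/mol holds four in five; for a similar step of a class not counted here: add 1.2 kcal/mol to its electronic reaction energy; margin 1.4 kcal/mol. A step run backwards has the opposite correction, though, so that estimate holds only for steps like those counted. Within the class, over 42 counted steps, the correction has its median at +1.2 kcal/mol; +0.8 kcal/mol to +1.4 kcal/mol holds four of five; the step told here stands inside that range. The reaction energy with zero-point energy of a further step of this class is estimated by its electronic reaction energy plus 1.2 kcal/mol, the margin being 0.4 kcal/mol (how far that range reaches from its median); a margin here is on the correction alone, not on the reaction energy's own accuracy. Here the rule by the count of molecules yields -41.2 kcal/mol and the calculation -41.1 kcal/mol: a gap of 0.1 kcal/mol, inside that rule's margin of 1.4 kcal/mol. By the class's rule the estimate is -42.4 kcal/mol plus 1.2 kcal/mol, or -41.2 kcal/mol: a gap of 0.1 kcal/mol to the computed -41.1 kcal/mol, inside that rule's margin of 0.4 kcal/mol; on this step neither rule is the closer.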